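The forecaster could see the drawn structures and which bonds change; it could see no number of the calculation.

The reaction as drawn is `[C:8](/C[C@H](C(N[C@@H](C(C)(C)C)C(=O)NC)=O)CC(C)C)([O:4][CH2:7][CH:2]=[CH2:6])=[CH:9]/S>>O=C([C@H](C(C)(C)C)NC([C@H](CC(C)C)C[C:8]([C@H:9]([CH2:6][CH:2]=[CH2:7])S)=[O:4])=O)NC`.

What do the structures show? In the reactant, O4 links C8 to the allyl carbon C7, a double bond joins C2 and C6, a second double bond joins C8 and C9, and C9 carries the thiol group. Between reactant and product, C6-C9 forms and C7-O4 breaks. C8-C9 falls to a single bond and O4-C8 turns into a double bond. C2-C7 becomes double and C6-C2 turns into a single bond.

The step is a Claisen rearrangement of an allyl enol ether.

How high should the barrier be? The forecaster reasoned from the unsubstituted parent system and assumed that this calculation would give a similar value. It thought the alkyl chain on C8 would help slightly by stabilising developing polar character. It reasoned that the thiol group on C9 would stabilise the terminus a little, and it expected a small cost at the forming bond. The forecaster concluded that the net acceleration would be mild and that the barrier would lie below that of the parent.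

What should the transition state look like? The forecaster reasoned that strong carbonyl formation would make the step clearly exothermic, and that the transition state would come early. It expected bond breaking to run ahead of bond making. The forecaster concluded that C7-O4 would be stretched at the transition state, and that C6-C9 would remain long.

What does the calculation give for the energy? Both energies and geometries were taken from the neural network potential OrbMol v2. Gas-phase electronic energy is meant, measured from the minimum at the start of the path.

The step has a barrier of 32.0 kcal/mol. The blind forecast of 27.0 kcal/mol for the barrier turned out 5.0 kcal/mol too low. The overall balance of the step is a -16.5 kcal/mol reaction energy from one end of the path to the other. The barrier belongs to one initial conformer.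

What is the bonding like at the transition state? Wiberg bond orders are those of GFN2-xTB. For the two bonds that form and break, the computation returns a bond order of 0.30 for C6-C9 at the transition state and a bond order of 0.43 for C7-O4. On the enol side the structure has a bond order of 1.42 for C8-C9 and a bond order of 1.36 for O4-C8. On the allyl side it has a bond order of 1.38 for C2-C7 and a bond order of 1.55 for C6-C2.

And the lengths? The carbon-oxygen bond that breaks appears with a C7-O4 separation of 1.43 Å at the reactant end and C7-O4 measuring 1.91 Å in the transition structure. The guess of 1.95 Å for C7-O4 proved 0.04 Å too long.

The carbon-carbon bond that forms appears with a C6-C9 separation of 1.54 Å at the product end and C6-C9 measuring 2.25 Å in the transition structure. The guess of 2.35 Å for C6-C9 proved 0.10 Å too long. The potential approximates ωB97M-V/def2-TZVPD. To agree with DFT on like steps, the energy of the saddle point was lowered by three tenths of a kcal/mol.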